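`CCC[C:4](CCC)=[C:2]=O.C[C:9]#[CH:1]>>CCC[C:4]1(CCC)[C:2](=O)[C:9](C)=[CH:1]1`

`O=[C:2]=[C:4](Br)Br.C[C:9]#[CH:1]>>C[C:9]1=[CH:1][C:4](Br)(Br)[C:2]1=O`

Each of the two reactions drawn here, read from left to right, is a [2+2] cycloaddition of a ketene with an alkyne to a cyclobutenone.

Both reactions use the same alkyne, propyne, whose triple bond joins C9, which carries a methyl group, to the terminal carbon C1, which carries a hydrogen. The second molecule in each is a ketene: C2 holds a double bond to oxygen and a double bond to C4. Two bonds form in both reactions, C4-C1 and C2-C9, one at each end of the alkyne, and no bond breaks as drawn. In the same step, C4-C2 drops to a single bond and C9-C1 drops to a double bond, while the carbon-oxygen double bond at C2 stays. The one change between the reactions stands on C4: the propyl member has two propyl groups there, the bromo member two bromine atoms. C4 is itself a reacting atom, so each of these substituents sits directly on an atom that gains a bond. Each product is a cyclobutenone with a four-membered ring of C4, C2, C9 and C1 in that order. Its ketone carbon is C2, its ring double bond lies between C9 and C1, and C4 keeps its two substituents.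

Two barriers that lie 1.0 kcal/mol or less apart count as too close to call; the two barriers have one kind of zero: the separated molecules; one set of geometries, from B3LYP-D3(BJ)/def2-SVP, serves both kinds of energy, and the harmonic frequencies come from there too; all barriers here come from one level, B3LYP-D3(BJ)/def2-SVP, in the gas phase; a free energy here means 298.15 K and an ideal gas at 1 atm for every molecule; at the saddle point the two molecules move as one: of two molecules' translation and rotation only one molecule's is left, and the free energy counts that loss where the electronic energy does not. The propyl member's barrier stands at 24.8 kcal/mol and the bromo member's at 16.8 kcal/mol in electronic energy: the two lie 8.0 kcal/mol apart, and the bromo member has the lower barrier. The propyl member comes to a barrier of 36.5 kcal/mol in free energy, the bromo member to one of 28.5 kcal/mol, a gap of 8.0 kcal/mol with the bromo member as the lower. The change from electronic energy to free energy moves the propyl member's barrier by +11.7 kcal/mol and the bromo member's by +11.7 kcal/mol: taken as the bromo member's barrier less the propyl member's, the gap is -8.0 kcal/mol before the change and after, no move to the tenth. Among 60 counted pairs that 53 reactions of the class form, the median size of a barrier's move is 11.6 kcal/mol, that of a gap's move 0.9 kcal/mol; 1.9 kcal/mol or less holds for eight of ten gaps; where the gap is called in electronic energy, in 50 pairs, the order holds in free energy in 44, turns in none and is too close to call in 6; this pair is one of those counted. Turning to a further pair of the class, take the gap in electronic energy as the estimate of the gap in free energy, usually to within 1.9 kcal/mol; against a gap's 0.9 kcal/mol, a barrier's own median move is 11.6 kcal/mol: twice as much or more; how true the harmonic treatment is lies outside these numbers. This pair's gap moves by 0.0 kcal/mol, within the 1.9 kcal/mol that eight of ten keep; and the order stands: the lower barrier is the bromo member's in electronic energy and in free energy.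

How often such an estimate holds was counted on some computed cases of the class; for further cases it may hold less often.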